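In `O=[C:10]1[O:5][C@H:1]2[CH:4]=[CH:7][C@:8]1(Cl)[CH:9]=[C:11]2c1ccccn1>>O=[C:10]=[O:5].Cl[c:8]1[cH:7][cH:4][cH:1][c:11](-c2ccccn2)[cH:9]1`, two bonds have to break, C8-C10 and C1-O5, and none is drawn as forming.

As drawn, from left to right, this step is a retro-Diels-Alder loss of carbon dioxide from the bicyclic adduct of a 2-pyrone and an alkyne.

The reactant `O=[C:10]1[O:5][C@H:1]2[CH:4]=[CH:7][C@:8]1(Cl)[CH:9]=[C:11]2c1ccccn1` is a bicycle with C1 and C8 as its bridgeheads. Three bridges join them: C4 and C7, linked by a double bond, with C4 on C1 and C7 on C8; C11 and C9, linked by a double bond, with C11 on C1 and C9 on C8; and the unit of C10 and O5, with the carbonyl carbon C10 on C8 and O5 on C1. C1 carries a hydrogen and C8 a chlorine atom. C11 bears a pyridine ring, attached through the ring carbon next to its nitrogen, while C4, C7 and C9 each carry a hydrogen. The unit of C10 and O5 leaves as `O=[C:10]=[O:5]`, in which O5-C10 rises to a double bond. The six carbons C1, C4, C7, C8, C9 and C11 make up the benzene ring of `Cl[c:8]1[cH:7][cH:4][cH:1][c:11](-c2ccccn2)[cH:9]1`, where C9 is the one ring carbon between the carbons bearing chlorine and the pyridine ring. C8-C7, C8-C9, C4-C1 and C1-C11, single bonds in the reactant, gain double-bond character. C7-C4 and C9-C11, the double bonds of the reactant, are bonds of the benzene ring in the product.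

No structure was relaxed in a solvent model: each such model acts on the gas-phase geometries as they are; the barriers told here are electronic energies, all at B3LYP-D3(BJ)/def2-SVP; the zero of every barrier is the reactant at its lowest located minimum. From the gas phase to a conductor-like polarizable continuum model of acetonitrile this step's barrier goes from 15.9 kcal/mol to 14.9 kcal/mol; the shift with the change of medium is -1.0 kcal/mol. Looking at all 367 counted steps of this class, the shifts centre on a median of -1.0 kcal/mol, with eight of ten inside -1.8 kcal/mol to -0.2 kcal/mol; this step belongs to those counted and lies within that span. When a further step of the class is taken up, take 1.0 kcal/mol off the value in the gas phase, and the result estimates that step's barrier in the conductor-like model of acetonitrile, plus or minus 0.8 kcal/mol, the span's greatest distance from the median; such a margin leaves the continuum model's own error aside; the margin of this class is larger than half of its median shift (0.8 kcal/mol against 1.0 kcal/mol): in eight of ten counted steps the barrier shifts the same way, by -1.8 kcal/mol at one end and -0.2 kcal/mol at the other. Put to this step, the rule gives 15.9 kcal/mol less 1.0 kcal/mol, or 14.9 kcal/mol: to the tenth the barrier computed in the conductor-like model of acetonitrile; without the 1.0 kcal/mol of the rule the gap is 1.0 kcal/mol.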